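`CO[B:9](OC)[CH2:5][CH:4]=[CH2:1].FC(F)(F)[CH:3]=[O:6]`

Two methoxy groups sit on the boron atom B9 of dimethyl allylboronate, `CO[B:9](OC)[CH2:5][CH:4]=[CH2:1]`, and its third substituent is the allyl chain, bound to boron through the methylene carbon C5, with C4 next along the chain and the terminal methylene carbon C1 at its end. In the partner, trifluoroacetaldehyde, `FC(F)(F)[CH:3]=[O:6]`, the carbonyl carbon C3 bears a trifluoromethyl group and a hydrogen, and O6 is the carbonyl oxygen. The product, `CO[B:9](OC)[O:6][C@@H:3](C(F)(F)F)[CH2:1][CH:4]=[CH2:5]`, is a borate ester in which B9 is bound to three oxygen atoms: those of the two methoxy groups and O6. The reaction as drawn is `CO[B:9](OC)[CH2:5][CH:4]=[CH2:1].FC(F)(F)[CH:3]=[O:6]>>CO[B:9](OC)[O:6][C@@H:3](C(F)(F)F)[CH2:1][CH:4]=[CH2:5]`. The step drawn here, read from left to right, is an allylboration of an aldehyde. On the product side two bonds are new: C1-C3 forms between the chain's terminal carbon and the carbonyl carbon, and B9-O6 forms between boron and the carbonyl oxygen. C5-B9 breaks. In the chain, C1-C4 drops to a single bond and C4-C5 rises to a double bond, which makes C5 the terminal methylene carbon of the product. O6-C3 drops to a single bond. C3 then carries four different substituents: hydrogen, the trifluoromethyl group, O6 and C1, and the product is drawn with a defined configuration at that centre. One set of geometries, optimised at B3LYP-D3(BJ)/def2-SVP, serves both levels; by reaction energy is meant the difference between the separate, relaxed molecules of the two sides; the energies are electronic, in the gas phase. The reaction energy of this step is -57.5 kcal/mol at M06-2X/def2-TZVP, -54.5 kcal/mol at ωB97M-V/def2-TZVP; the shift is +3.0 kcal/mol. Among the 98 steps counted for this class, the median shift is +2.6 kcal/mol and eight of ten fall between +2.1 kcal/mol and +3.1 kcal/mol; this step, one of those counted, lies inside that span. With a further step of this class in hand, add 2.6 kcal/mol to the value at M06-2X/def2-TZVP, and the result estimates its reaction energy at ωB97M-V/def2-TZVP, allowing 0.5 kcal/mol, as far as that span reaches from the median; what the margin covers is the shift's spread among the counted steps, not the error of either level. Applied to this step, the rule turns -57.5 kcal/mol into -54.9 kcal/mol (plus 2.6 kcal/mol), where ωB97M-V/def2-TZVP gives -54.5 kcal/mol; the difference, 0.4 kcal/mol, is inside the margin.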